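`CC[C:3]#[N+:1][O-:8].CS[CH:4]=[CH2:7]>>CC[C:3]1=[N:1][O:8][C@@H:4](SC)[CH2:7]1`

`FC(F)(F)[C:3]#[N+:1][O-:8].CS[CH:4]=[CH2:7]>>CS[C@@H:4]1[O:8][N:1]=[C:3](C(F)(F)F)[CH2:7]1`

Each of the two reactions drawn here, read from left to right, is a 1,3-dipolar cycloaddition of a nitrile oxide to an alkene.

In both reactions the alkene is the same molecule, methyl vinyl sulfide, in which C4 carries the methylsulfanyl group and is double-bonded to the terminal methylene carbon C7. In both, the other partner is a nitrile oxide, a chain of C3, N1 and O8 with C3 triply bonded to N1, a formal positive charge on N1 and a formal negative charge on O8. The same two bonds form in both: C3-C7 joins one end of the nitrile oxide to the methylene end of the alkene, and O8-C4 joins its other end to the sulfur-bearing carbon. C7-C4 drops to a single bond, and C3-N1 is drawn as a double bond in the product. No drawn bond breaks, and the product carries no formal charges. The one group that is changed sits on C3: an ethyl group in the ethyl member, a trifluoromethyl group in the trifluoromethyl member. C3 is itself a reacting atom, the one that gains the new bond to C7. Each product is a five-membered ring of C3, N1, O8, C4 and C7, with the varied group on C3 and the methylsulfanyl group on C4.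

One set of geometries, from B3LYP-D3(BJ)/def2-SVP, serves both levels; the barriers are told in electronic energy, in the gas phase; two barriers that lie 1.0 kcal/mol or less apart count as too close to call; either member's barrier starts from the separated molecules. For the ethyl member the barrier at B3LYP-D3(BJ)/def2-SVP is 5.9 kcal/mol, for the trifluoromethyl member it is 2.2 kcal/mol, a gap of 3.7 kcal/mol with the trifluoromethyl member as the lower. The ethyl member's barrier stands at 11.3 kcal/mol and the trifluoromethyl member's at 8.0 kcal/mol at ωB97M-V/def2-TZVP: the trifluoromethyl member has the lower one, by 3.3 kcal/mol. Going from B3LYP-D3(BJ)/def2-SVP to ωB97M-V/def2-TZVP, the barrier of the ethyl member moves by +5.4 kcal/mol, that of the trifluoromethyl member by +5.8 kcal/mol: the gap (the trifluoromethyl member's barrier less the ethyl member's) goes from -3.7 kcal/mol to -3.3 kcal/mol and so moves by 0.4 kcal/mol. For the 781 pairs counted in this class, which 884 reactions make up, the same change of level moves a barrier by 4.8 kcal/mol in the median and a pair's gap by 0.3 kcal/mol, sizes without sign; eight of ten gaps move by 0.6 kcal/mol or less; among the 445 pairs with a called gap at B3LYP-D3(BJ)/def2-SVP the order is the same at ωB97M-V/def2-TZVP for 409, the other way round for none and too close to call for 36; this pair is among those counted. Where a further pair of the class comes in, the gap at B3LYP-D3(BJ)/def2-SVP stands for the gap at ωB97M-V/def2-TZVP, give or take 0.6 kcal/mol in eight cases of ten; the barriers themselves move at least twice as far: 4.8 kcal/mol in the median against 0.3 kcal/mol; the 0.6 kcal/mol comes from the spread of the gaps' moves and holds nothing of the error of either level. For this pair the gap's move is 0.4 kcal/mol: within the 0.6 kcal/mol of eight in ten; and the order stands: the lower barrier is the trifluoromethyl member's at B3LYP-D3(BJ)/def2-SVP and at ωB97M-V/def2-TZVP.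

How often such an estimate holds was counted on some computed cases of the class; for further cases it may hold less often.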